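`[CH3:1][OH:4].COC[N:3]=[CH2:9]`

H1-C9, H4-N3, H1-C1, O4-H4: these are the bonds to make and break, read off `[CH3:1][OH:4].COC[N:3]=[CH2:9]>>[CH2:1]=[O:4].COC[NH:3][CH3:9]`.

The step drawn here, read from left to right, is an uncatalysed transfer of two hydrogens from an alcohol to an imine.

Left-hand side first, molecule by molecule. The alcohol is methanol, `[CH3:1][OH:4]`. C1 is a carbon with three hydrogens, H1 among them, and a single bond to O4. O4 carries H4 and nothing else. The imine is `[CH2:9]=[N:3]COC`, and its double bond runs between C9 and N3. C9 is a bare methylene end: two hydrogens, no substituent. N3 carries a methoxymethyl chain: N3 is joined to a methylene carbon, that carbon to an oxygen, and that oxygen to a methyl group. Neither molecule has a ring or a formal charge as drawn.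

Now the changes, atom by atom. Both hydrogens come from methanol, one off its carbon and one off its oxygen. H1-C1 breaks and H1-C9 forms: carbon to carbon. O4-H4 breaks and H4-N3 forms: oxygen to nitrogen. The two hydrogens leave neighbouring atoms, C1 and O4, and arrive on neighbouring atoms, C9 and N3. In the same step C1-O4 rises to a double bond and C9-N3 drops to a single bond. The methoxymethyl chain and the other two hydrogens on C1 are spectators: none of their bonds is among those that change.

What is new on the right: formaldehyde, `C=O`, with its carbon-oxygen double bond, and the secondary amine `[CH3:9][NH:3]COC`, where C9 is now a methyl carbon and N3 bears a hydrogen beside its two carbons.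

B3LYP-D3(BJ)/def2-SVP for energies, geometries and harmonic frequencies alike, ideal gases at 298.15 K and 1 atm each; in this class two molecules meet at the saddle point, and barriers count from the separated molecules.

A Gibbs free energy of activation adds to the electronic barrier the changes in zero-point energy, thermal enthalpy and, times minus the temperature, entropy.

The barrier goes from 19.0 kcal/mol in electronic energy to 28.9 kcal/mol in free energy: by +9.9 kcal/mol.

Two molecules become one unit at the saddle point, so free motion turns into vibration: the entropy term alone comes to +12.4 kcal/mol.

In the 76 reactions counted for this class the median correction is +10.6 kcal/mol, four in five from +10.0 kcal/mol to +12.3 kcal/mol; here it lies under that range.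

What to try on a further reaction of the class: add 10.6 kcal/mol, allow a margin of 1.7 kcal/mol; at least four cases in five stayed inside that.

Here: 29.6 kcal/mol by the sum, 28.9 kcal/mol by the calculation: 0.7 kcal/mol apart, inside the margin; the margin is the longer of that range's two sides from the median, so a reaction beyond the end nearer the median can still lie inside it.

How often such an estimate holds was counted on some computed cases of the class; for further cases it may hold less often.

This step's electronic barrier is better taken from ωB97M-V/def2-TZVP, which on the same geometries gives 29.6 kcal/mol.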